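Two bonds have to form in `C[C:6]#[N+:3][CH2-:8].COC[N:7]=[CH2:4]>>COC[N:7]1[CH2:8][N:3]=[C:6](C)[CH2:4]1`: C6-C4 and C8-N7. C4-N7, double as drawn, drops to a single bond, and N3-C6, triple as drawn, drops to a double bond. In the molecule `[CH2-:8][N+:3]#[C:6]C`, C8 bears the formal negative charge, N3 bears the formal positive charge, and C6 carries the methyl group. The product `COCN1CN=C(C)C1` holds a five-membered ring.

The two reactions differ in one group only. In `[CH2:4]=[N:7]COC` a methoxymethyl group stands on N7, and in `[CH2:4]=[N:7]C1CC1` a cyclopropyl group stands there. N7 gains a bond in this step, and the varied group is attached directly to it. C4 is the neighbour of N7, while C6 and C8 belong to the molecule that stays the same in both reactions. What does the exchange do to the barrier? What happens at the transition state to the bond forming at N7, and to the one forming at C4?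

What follows is electronic energy at ωB97M-V/def2-TZVP on geometries from B3LYP-D3(BJ)/def2-SVP in the gas phase wherever nothing else is named, with each barrier counted from the separated molecules. In the calculation, going from the cyclopropyl member to the methoxymethyl member lowers the barrier in electronic energy above the separated molecules at ωB97M-V/def2-TZVP//B3LYP-D3(BJ)/def2-SVP in the gas phase by 3.2 kcal/mol, from 7.3 kcal/mol to 4.1 kcal/mol.

Now the two saddle points, bond by bond. The varied group stands on N7. The bond to look at next is C8-N7, and its length is the measure to hand. In the optimised structures, C8-N7 at the transition state of the cyclopropyl member, 2.42 Å, is shorter than that bond at the transition state of the methoxymethyl member, 2.53 Å. The other new bond, C6-C4, forms at the neighbour of N7. The bond orders are of Wiberg's kind, in the IAO basis, at B3LYP-D3(BJ)/def2-SVP. How does C6-C4 compare between the two reactions, and how far has each new bond come? The two members are about the same in the C6-C4 distance, the share of its change in bond order that C6-C4 has made and the share of its change in bond order that C8-N7 has made, all at the transition state. For the position on the path, the transition state is early in both members.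

Where does each step end, once the ring has closed? The reaction energy in electronic energy between the separate, relaxed molecules of the two sides at ωB97M-V/def2-TZVP//B3LYP-D3(BJ)/def2-SVP in the gas phase for the methoxymethyl member, -72.3 kcal/mol, is lower than that for the cyclopropyl member, -69.8 kcal/mol. A second pair of barriers belongs to the method of the geometries: the barrier in electronic energy above the separated molecules at B3LYP-D3(BJ)/def2-SVP in the gas phase for the cyclopropyl member, 5.0 kcal/mol, is higher than that for the methoxymethyl member, 1.9 kcal/mol.

Does the barrier go along with the C8-N7 distance in this pair?

In this pair the lower barrier in electronic energy above the separated molecules at ωB97M-V/def2-TZVP//B3LYP-D3(BJ)/def2-SVP in the gas phase goes with the longer C8-N7 distance at the transition state.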